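How high is the barrier for `CC[CH:5]=[C:9]=O.CC(F)=[C:2]=[O:1]>>CC[C@H:5]1[C:9](=O)[O:1]/[C:2]1=C(\C)F`, and which bonds change on the way?

Let us take the bonds in turn. Two new bonds have to be made: C5-C2 forms and C9-O1 forms. Two double bonds have to give way: C5-C9 drops to a single bond and C2-O1 drops to a single bond. Nothing else in the connectivity changes, so it pays to look at where those four bonds sit.

Start with the left-hand molecule. It is a ketene: a chain of three atoms, carbon, carbon, oxygen, joined by two double bonds. C5 is the end carbon, and it bears an ethyl group and a hydrogen. C9 is the central carbon, double-bonded to C5 on one side and to an unlabelled oxygen on the other. The right-hand molecule is a ketene too. Its central carbon is C2, its oxygen is O1, and its end carbon bears a methyl group and a fluorine and carries no label.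

Each molecule gives up one double bond: the ethyl-bearing molecule the one between C5 and C9, the fluorine-bearing molecule the one between C2 and O1. The other double bond of each molecule stays in place. In the product the unlabelled oxygen is still double-bonded to C9, as a carbonyl group outside the ring, and the carbon with the methyl group and the fluorine is still double-bonded to C2, also outside the ring.

The product holds a four-membered ring of three carbons and one oxygen. Walking round it, C5 is joined to C9, C9 to O1, O1 to C2, and C2 to C5. C5 carries four different groups, the ethyl group, a hydrogen, C9 and C2, and the product is drawn with that centre defined.

That covers both sides of the arrow; what remains is the height of the barrier between them.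

No structure was relaxed in a solvent: each number there rests on single points at the gas-phase geometries and is set against the gas phase; energies are electronic, at B3LYP-D3(BJ)/def2-SVP, the barrier counted from the complex of the two partners; 0.5 kcal/mol or less counts as about the same. For this step the calculation finds a barrier of 11.6 kcal/mol in the gas phase. The conductor-like model lowers the barrier by 6.7 kcal/mol in acetonitrile and lowers it by 3.6 kcal/mol in toluene. SMD lowers the barrier by 6.5 kcal/mol in acetonitrile and lowers it by 3.2 kcal/mol in toluene. For each solvent the two continuum models, the conductor-like one and SMD, give barriers within 0.5 kcal/mol of each other. The charges are IAO charges. The labelled atoms are, as drawn, C5 and C9 of the ethyl-bearing molecule and C2 and O1 of the fluorine-bearing one, and at them C5-C2 forms, C9-O1 forms, C5-C9 drops to a single bond and C2-O1 drops to a single bond. At the transition state the labelled atoms bear about as much charge, signs aside, as at the reactant end of the path. Of every 100 steps computed alike whose labelled atoms bear about as much charge, signs aside, at the transition state, acetonitrile in the conductor-like model lowers the barrier in 51, leaves it about the same in 33 and raises it in 16: this step is one of the 51 with the lower barrier; in SMD acetonitrile lowers this step's barrier.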